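The forecaster could see the two structures, the bonds that change, the level and the medium. It could see no number of the calculation. I start where it started, with the drawing: `C1(=O)C(=C(O)C(c2c1c(cc(O)c2[CH:2]=[O:6])C(C)C)=O)C.[OH:4][C:8]([C@@H]1CCC[N:10]1/[CH:7]=[CH:9]/C)=O>>[O-:4][C:8](=O)[C@@H]1CCC/[N+:10]1=[CH:7]\[C@@H:9](C)[C@H:2]([OH:6])c1c2C(C(=C(C(=O)c2c(cc1O)C(C)C)C)O)=O`. The drawing shows an addition of a proline enamine to an aldehyde.

I read the labels myself. C2 is the aldehyde carbon, double-bonded to O6. C7 and C9 share the enamine double bond. C7 carries N10 of the proline ring. C8 is the carboxyl carbon, O4 is its hydroxyl oxygen, and H4 sits on O4. Now I commit to the drawn changes. C2-C9 forms. O6-H4 forms. H4-O4 breaks. So two bonds form and one breaks. C7-C9 turns into a single bond. N10-C7 turns into a double bond. C2-O6 drops to a single bond. In the product, N10 carries the positive charge and O4 the negative one.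

Next comes the forecaster's reasoning. The forecaster reasoned that the nitrogen lone pair would push through the C7-C9 double bond and that C9 would attack C2. The forecaster argued that in the gas phase H4 would have to move with the forming carbon-carbon bond to avoid a bare alkoxide. The forecaster judged the enamine a strong donor and the aldehyde unusually electrophilic. It expected a lowered intrinsic barrier from that. The forecaster reasoned that counting from separated molecules would add a large entropy penalty for joining two species. Attractive binding should offset part of that penalty. The forecaster inferred one figure for the free energy barrier from those terms. The forecaster expected C2-C9 to be slightly shorter than in a very early contact because proton transfer would demand alkoxide character. It expected H4-O4 to be stretched well beyond a normal hydroxyl length. The proton should sit near the midpoint and slightly closer to O4.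

I turn to the calculation now. Both energies and geometries were produced by OrbMol v2 (a neural network potential). Counting starts at the isolated molecules, with gas-phase free energy (298 K, 1 atm, low modes treated after Grimme).

I ask about the two sides of the step. The drawn step carries a reaction energy of 9.5 kcal/mol between the separate, relaxed molecules of both sides. Now the height. The calculation finds a barrier of 21.4 kcal/mol. The blind guess of 15.0 kcal/mol for the barrier lies 6.4 kcal/mol under the calculated value. The path began from one starting conformer.

On to the carbon-carbon contact. The saddle point shows C2-C9 at 1.98 Å at the saddle. The forecast of 2.00 Å for C2-C9 is 0.02 Å longer than the calculated value. The product has a C2-C9 separation of 1.57 Å at the product end of the path.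

I want the bonds around that contact as well. The bond orders are of Wiberg's kind, computed with GFN2-xTB. The new contact carries a C2-C9 bond order of 0.41 at the transition state. The enamine unit has a C7-C9 bond order of 1.35 and an N10-C7 bond order of 1.42. The aldehyde group shows a C2-O6 bond order of 1.35. The carboxyl group carries an O4-C8 bond order of 1.23. The two contacts of the proton come to an H4-O4 bond order of 0.72 and an O6-H4 bond order of 0.12.

Now the proton in lengths. I take its new partner O6 next. The optimised saddle point has O6-H4 measuring 1.57 Å at the saddle. The product has O6-H4 at 0.99 Å at the path's end. Last comes its old partner O4. The reactant has H4-O4 measuring 0.98 Å at the reactant end of the path. The saddle point has H4-O4 measuring 1.01 Å in the transition state. The guess of 1.20 Å for H4-O4 is 0.19 Å longer than the calculated value. At the saddle, the proton sits further from the midpoint, and closer to O4, than the forecaster expected. The potential imitates ωB97M-V with def2-TZVPD. The energy of the saddle point was lowered by three tenths of a kcal/mol, a correction fitted to DFT on similar steps. The drawing leaves out a hydrogen bond from a hydroxyl hydrogen of the substrate to O6, present at all three points.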